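On seeing `[CH3:6][OH:4].C[C:5](C)=[N:3]c1cccc(C#N)c1>>[CH2:6]=[O:4].C[CH:5](C)[NH:3]c1cccc(C#N)c1`, the forecaster pictured one concerted motion through a cyclic arrangement. As drawn, from left to right, this step is an uncatalysed transfer of two hydrogens from an alcohol to an imine. Partner A is `[CH3:6][OH:4]`, which bears H4, O4, C6 and H6, and partner B is `C[C:5](C)=[N:3]c1cccc(C#N)c1`, which bears N3 and C5.

Keeping the atoms straight: as drawn, H6-C6 and O4-H4 break, H6-C5 and H4-N3 form, C6-O4 rises to a double bond and C5-N3 drops to a single bond. So H6 moves between two carbons, and H4 moves from oxygen to nitrogen. C5 carries two methyl groups. The aryl ring on N3 carries a cyano group in the meta position.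

For the barrier, the forecaster reasoned that nothing external would assist the hydride-type shift. The two methyl groups should make C5 less electrophilic, which would push the barrier up. The cyano group should make the imine a somewhat better hydride acceptor, and it should also make N3 a weaker base for the proton. The forecaster judged formaldehyde an unfavorable product, so it reasoned that the hydride-donating half would be costly. The forecaster concluded with one figure for the barrier.

On the energy balance, the forecaster argued that dehydrogenating partner A would be uphill and reducing the imine downhill. It reasoned that the two would roughly balance, so the transition state should lie near the middle of the path and be central. The forecaster expected the proton shift to run a bit ahead of the hydride shift. It pictured H4 about midway between O4 and N3, and it guessed a length for each of O4-H4 and H4-N3.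

Now the calculation. What follows is electronic energy at ωB97M-V/def2-TZVP on geometries from B3LYP-D3(BJ)/def2-SVP in the gas phase wherever nothing else is named, with each barrier counted from the separated molecules. Start with the shape of the path: the path has a single stage.

What does it take to bend the partners into shape? The 72.2 kcal/mol of electronic energy to distort partner A, the 11.2 kcal/mol of electronic energy to distort partner B and the electronic interaction energy of -64.1 kcal/mol between them add up to the barrier of 19.3 kcal/mol in electronic energy above the separated molecules at B3LYP-D3(BJ)/def2-SVP in the gas phase. The electronic distortion energy of partner B at B3LYP-D3(BJ)/def2-SVP in the gas phase, 11.2 kcal/mol, is smaller than that of partner A, 72.2 kcal/mol. For the climb itself, the calculation gives a barrier in electronic energy above the separated molecules at ωB97M-V/def2-TZVP//B3LYP-D3(BJ)/def2-SVP in the gas phase that comes to 31.0 kcal/mol. The blind forecast of 38.0 kcal/mol for the barrier in electronic energy above the separated molecules at ωB97M-V/def2-TZVP//B3LYP-D3(BJ)/def2-SVP in the gas phase was 7.0 kcal/mol too high. Across the step as a whole comes a reaction energy in electronic energy between the separate, relaxed molecules of the two sides at ωB97M-V/def2-TZVP//B3LYP-D3(BJ)/def2-SVP in the gas phase that comes to -0.3 kcal/mol.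

Next, the geometry around H4. For the bond to nitrogen, the path gives H4-N3 at 1.02 Å at the product end of the path and H4-N3 at 1.11 Å at the transition state. The forecast of 1.22 Å for H4-N3 was 0.11 Å too long. The oxygen side runs from O4-H4 at 0.98 Å at the reactant end of the path to O4-H4 at 1.44 Å at the transition state. The forecast of 1.20 Å for O4-H4 was 0.24 Å too short. Around H6, the optimised structure has H6-C6 at 1.27 Å and H6-C5 at 1.52 Å.

By bond order is meant the Wiberg bond order in the IAO basis, by charge the IAO charge, at B3LYP-D3(BJ)/def2-SVP. On the breaking side, the bond order of H6-C6 at the transition state, 0.60, is larger than that of O4-H4, 0.24. On the forming side, the bond order of H4-N3 at the transition state, 0.65, is larger than that of H6-C5, 0.32. The two bonds between heavy atoms show a bond order of 1.32 for C6-O4 at the transition state and a bond order of 1.32 for C5-N3.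

How far has each bond come? O4-H4 stands at 73% of its change in bond order, and H4-N3 stands at 72% of its change in bond order. H6-C6 stands at 37% of its change in bond order, and H6-C5 stands at 35% of its change in bond order. Along the path H6-C6 lags behind O4-H4. On average the four forming and breaking bonds stand at 54% of their change in bond order at the transition state. Alongside that comes a synchronicity of 0.78 at the transition state. The blind forecast that the transition state would be central holds: this is a central transition state.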